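`O=[C:8]1[CH2:3][C@@:2](C2CCC2)(C(F)(F)F)[O:7]1>>O=[C:8]=[CH2:3].FC(F)(F)[C:2](C1CCC1)=[O:7]`

`O=C(C(F)(F)F)[C@:2]1(C(F)(F)F)[CH2:3][C:8](=O)[O:7]1>>O=[C:8]=[CH2:3].O=C(C(F)(F)F)[C:2](C(F)(F)F)=[O:7]`

One class holds both reactions shown: taken from left to right as drawn, either one is a [2+2] cycloreversion of a beta-lactone to a ketene and a carbonyl compound.

One group is all that separates the two structures: a cyclobutyl ring on C2 in the cyclobutyl member, a trifluoroacetyl group on C2 in the trifluoroacetyl member. On the left-hand side of each reaction stands one molecule, built on a four-membered ring of C2, C3, C8 and O7. C8 is the lactone carbonyl carbon, C3 is a methylene carbon, and C2 carries a trifluoromethyl group beside the group that varies. On the right-hand side of each reaction stand two molecules. One is ketene, which holds C3 and C8, and both members give this same molecule. The other holds C2 and O7 and is a trifluoromethyl ketone. In the cyclobutyl member, that ketone bears the cyclobutyl ring on its carbonyl carbon C2. In the trifluoroacetyl member, it bears the trifluoroacetyl group there. That product is a diketone, its two carbonyl groups side by side. Two ring bonds are gone on the right: C3-C2 breaks and O7-C8 breaks. C3-C8 rises to a double bond, and C2-O7 rises to a double bond. The group that varies sits directly on C2, an atom whose bonds change, on both sides of the reaction. Its atom bonded to C2 is a ring carbon in the cyclobutyl member and a carbonyl carbon in the trifluoroacetyl member, and the rest of the group lies further off.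

The same structures, those optimised in the gas phase, are used in both media; which member has the lower, that is the more negative, reaction energy is said only for differences above 1.0 kcal/mol; for both members the reaction energy is taken between the separate, relaxed molecules of the two sides, right-hand side less left-hand side; only the medium changes; the reaction energies stay electronic and at B3LYP-D3(BJ)/def2-SVP. The reaction energies in the gas phase are 34.6 kcal/mol (the cyclobutyl member) and 37.5 kcal/mol (the trifluoroacetyl member): a difference of 2.9 kcal/mol, and the cyclobutyl member lies lower. The cyclobutyl member's reaction energy in a conductor-like polarizable continuum model of acetonitrile amounts to 34.9 kcal/mol, the trifluoroacetyl member's to 38.3 kcal/mol; the two differ by 3.4 kcal/mol, with the cyclobutyl member the lower. The difference, the trifluoroacetyl member's reaction energy less the cyclobutyl member's, is what a formal exchange would cost or give: the trifluoroacetyl member's reaction forwards together with the cyclobutyl member's backwards. As the medium changes, the cyclobutyl member's reaction energy shifts by +0.3 kcal/mol, the trifluoroacetyl member's by +0.8 kcal/mol: the difference goes from +2.9 kcal/mol to +3.4 kcal/mol, a change of 0.5 kcal/mol. From 138 reactions of this class 170 pairs were formed and counted: signs aside, the median is 0.4 kcal/mol for a reaction energy's shift and 0.5 kcal/mol for a difference's change, and 1.0 kcal/mol bounds the change in eight pairs out of ten; for the 136 pairs that can be ranked in the gas phase, the ranking in the conductor-like model of acetonitrile is the same in 129, reversed in none and too close to call in 7; that count includes this pair. In the case of one more pair from this class, estimate the difference in the conductor-like model of acetonitrile by the one in the gas phase; eight times out of ten the two lie within 1.0 kcal/mol; the lower member stays the lower in 129 of 136 pairs that can be ranked; here the difference is no steadier than a single reaction energy, whose median shift is 0.4 kcal/mol against 0.5 kcal/mol; the 1.0 kcal/mol reflects how the differences scatter, not how accurate the continuum model is. Held against that rule, this pair's difference changes by 0.5 kcal/mol, within the rule's 1.0 kcal/mol; the cyclobutyl member stays the lower member, in the gas phase and in the conductor-like model of acetonitrile.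

How often such an estimate holds was counted on some computed cases of the class; for further cases it may hold less often.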